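The ring of atoms in which the bonds change can be read straight off the reaction as drawn, `C1CC[CH:4]=[N+:6]([O-:8])C1.c1cc(C[C:9]#[CH:3])co1>>c1cc(C[C:9]2=[CH:3][O:8][N:6]3CCCC[C@H:4]32)co1`: it has five members, running C4, N6, O8, C3, C9 and back to C4. As drawn, from left to right, this step is a 1,3-dipolar cycloaddition of a nitrone to an alkyne. The nitrone `[O-:8][N+:6]1=[CH:4]CCCC1` is a six-membered ring holding one nitrogen, N6. That nitrogen carries the positive charge, a double bond to C4 and a single bond to O8, and O8 carries the negative charge. C4 is a ring carbon with one hydrogen. The alkyne `[CH:3]#[C:9]Cc1ccoc1` ends in a triple bond between C9 and C3. C3 bears a hydrogen; C9 bears a methylene group, and that methylene links to a furan ring, which is drawn alike on both sides of the arrow.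

Now for what has to happen to make the new ring. Two bonds form, C4-C9 and O8-C3. C4-N6 drops to a single bond, and C9-C3 drops to a double bond. In the drawn product the six-membered ring keeps its size, and a new five-membered ring shares the bond between C4 and N6 with it. C3 keeps its hydrogen.

Anyone planning to make this ring wants three things from the calculation: how high the climb is, where the transition state lies, and how the two new bonds grow.

For the numbers that come next, energies are given in electronic energy at B3LYP-D3(BJ)/def2-SVP in the gas phase and a barrier is counted from the complex of the two partners, unless something else is named. Along with that, the bond orders are of Wiberg's kind, in the IAO basis and the charges are IAO charges.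

The pairs to watch are C4 with C9 and O8 with C3: at 2% of the stretch of the path in which the bonds change, the electronic energy at B3LYP-D3(BJ)/def2-SVP in the gas phase is 6.6 kcal/mol above the complex of the two partners, with C4-C9 at 2.73 Å (bond order 0.05), O8-C3 at 2.46 Å (0.07).

Where does the transition state lie? 45% of the stretch of the path in which the bonds change lies before the transition state. How high is the climb to it? The calculation finds a barrier that comes to 18.1 kcal/mol in electronic energy above the complex of the two partners at B3LYP-D3(BJ)/def2-SVP in the gas phase. Beside that figure stands a barrier that comes to 21.3 kcal/mol in electronic energy above the complex of the two partners at ωB97M-V/def2-TZVP//B3LYP-D3(BJ)/def2-SVP in the gas phase.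

How far have the two new bonds come at that point? Early or late is judged here by the bond orders: on average the two forming bonds have come 35% of their way at the transition state (early under 40%, late over 60%), which makes it early; the place on the way, in per cent of the stretch, is a second measure.

Do C4-C9 and O8-C3 change together or one after the other? Along the path C4-C9 and O8-C3 change together. Taken bond by bond, C4-C9 is half changed at 55% of the stretch of the path in which the bonds change, and O8-C3 is half changed at 57% of that stretch. The path runs in one stage.

On the other side of the saddle point, C4-C9 and O8-C3 are again the bonds to read: at 74% of the stretch of the path in which the bonds change, the electronic energy at B3LYP-D3(BJ)/def2-SVP in the gas phase is 3.1 kcal/mol above the complex of the two partners, with C4-C9 at 1.87 Å (bond order 0.74), O8-C3 at 1.71 Å (0.76). The path goes on beyond the point at 74% of that stretch: the energy there is still 39.5 kcal/mol above the minimum at the product end of the path. For the step as drawn, the calculation gives a -36.4 kcal/mol reaction energy in electronic energy between the minima at the two ends of the path at B3LYP-D3(BJ)/def2-SVP in the gas phase.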